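`C[C:2]#[N+:9][O-:3].CC(=O)O[CH:1]=[C:8](C)C`

Both reactions start from the same nitrile oxide, `C[C:2]#[N+:9][O-:3]`, whose carbon C2 and oxygen O3 add across a carbon-carbon double bond. In both partners C8, the alkene carbon that receives C2, carries two methyl groups, while C1, the carbon that receives O3, carries one hydrogen and the group that varies. That group is an acetoxy group in `CC(=O)O[CH:1]=[C:8](C)C` and a formyl group in `C[C:8](C)=[CH:1]C=O`. It stands directly on an atom that gains a bond, joined to C1 through its oxygen in the acetoxy member and through its carbonyl carbon in the formyl member. C2-C8 and O3-C1 form, C8-C1 drops to a single bond, C2-N9 drops from a triple to a double bond, and the product ring holds C1, O3, N9, C2 and C8, as in `CC(=O)O[C@@H]1ON=C(C)C1(C)C` and `CC1=NO[C@@H](C=O)C1(C)C`.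

From these structures the forecaster reasoned that the comparison would come down to how the one group on C1 polarises the alkene. It mistook the dipole carbon C2 for the nucleophilic end, which in a nitrile oxide is the oxygen, and so reasoned that C2 would seek the electrophilic carbon of the partner. The formyl group should drain electron density from C8, and if C2 were the nucleophilic end, that would make the pairing of C2 with C8 a favourable one. The acetoxy oxygen should push electron density onto C8, and on that mistaken view of C2 the same pairing would then be a mismatch. The forecaster expected the formyl member to have the lower barrier, and it guessed a figure for the gap between the two.

Unless something else is named, an energy here is an electronic energy at ωB97M-V/def2-TZVP on geometries from B3LYP-D3(BJ)/def2-SVP in the gas phase, and a barrier is counted from the separated molecules. The blind forecast that the formyl member would have the lower barrier holds: the barrier in electronic energy above the separated molecules at ωB97M-V/def2-TZVP//B3LYP-D3(BJ)/def2-SVP in the gas phase for the acetoxy member, 17.1 kcal/mol, is higher than that for the formyl member, 15.9 kcal/mol. As for the size of the gap, the blind forecast of 3.0 kcal/mol for the gap by which the formyl member would lie below the other, both barriers taken in electronic energy above the separated molecules at ωB97M-V/def2-TZVP//B3LYP-D3(BJ)/def2-SVP in the gas phase, came out 1.8 kcal/mol too large, which counts as a hit. In the calculation, the barrier in electronic energy above the separated molecules at ωB97M-V/def2-TZVP//B3LYP-D3(BJ)/def2-SVP in the gas phase of the acetoxy member lies 1.2 kcal/mol above that of the formyl member.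

The transition states come next, and with them bond orders and charges. The charges are IAO charges and the bond orders are of Wiberg's kind, in the IAO basis, at B3LYP-D3(BJ)/def2-SVP. In both members the reacting atoms form a ring of five atoms at the transition state, and in the formyl member's transition state the carbonyl group is turned s-cis to the reacting C8-C1 double bond. The transition state is early in both members. The two members are about the same in the mean share of their change in bond order that the two forming bonds have made and the charge on C2, all at the transition state.

The varied group stands on C1, and the bonds to ask about are O3-C1 and its partner C2-C8. For the formyl member, C2-C8 is further along than O3-C1 at the transition state of the formyl member. Across the pair, the synchronicity at the transition state of the formyl member, 0.74, is smaller than that at the transition state of the acetoxy member, 0.83.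

The two alkene carbons then come into view. At C1, the carbon bearing the varied group, the charge on C1 at the transition state of the acetoxy member, 0.07 e, is more positive than that at the transition state of the formyl member, -0.18 e. At its neighbour C8, the charge on C8 at the transition state of the formyl member, 0.05 e, is more positive than that at the transition state of the acetoxy member, -0.02 e.

Each step ends in the ring drawn above, and the reaction energy in electronic energy between the separate, relaxed molecules of the two sides at ωB97M-V/def2-TZVP//B3LYP-D3(BJ)/def2-SVP in the gas phase for the acetoxy member, -52.6 kcal/mol, is lower than that for the formyl member, -44.1 kcal/mol. The same two transition states can also be judged with a second method, and the barrier in electronic energy above the separated molecules at B3LYP-D3(BJ)/def2-SVP in the gas phase for the formyl member, 11.1 kcal/mol, is lower than that for the acetoxy member, 12.6 kcal/mol.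

The remaining atom to look at is the oxygen of the dipole, and the charge on O3 at the transition state of the formyl member, -0.29 e, is more positive than that at the transition state of the acetoxy member, -0.35 e. Does the charge on O3 at the transition state go along with the barrier here? In this pair the lower barrier in electronic energy above the separated molecules at ωB97M-V/def2-TZVP//B3LYP-D3(BJ)/def2-SVP in the gas phase goes with the less negative charge on O3 at the transition state.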